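The forecaster thought at once of a methoxy group wandering across three carbons. In `C=[C:9]([O:7]C)/[C:5](N)=[CH:6]\N` the oxygen O7 sits on C9, and in `C=[C:9]=[C:5](N)[C@@H:6](N)[O:7]C` it sits on C6, with C5 between the two. C9-O7 breaks and C6-O7 forms. In the drawn structures C5-C6 drops to a single bond and C9-C5 rises to a double bond, the second double bond of an allene. The reacting atoms C9, C5, C6 and O7 close a ring of four atoms at the transition state.

How high would such a shift have to climb? The forecaster reasoned that a migration of this kind should have a high intrinsic barrier when it runs in one covalent motion. It expected the substituents to bring that barrier down. The forecaster pictured the carbon fragment as an allyl-type cation once O7 departs, and it thought that the two amino groups would stabilise that cation, probably wrongly for the one on the middle carbon C5, since only the one on C6 can share the charge by resonance. The forecaster judged that charge separation without a surrounding medium would still keep the barrier above that of ordinary pericyclic steps.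

What should the saddle point look like? The forecaster pictured a methoxide-like oxygen bridging the fragment, and it expected long partial bonds to both end carbons. The forecaster thought that the product would be less stabilised than the conjugated reactant. From this it expected the new bond to C6 to be slightly the shorter of the two partial bonds, and it guessed a central transition state.

Now the geometry. The new bond comes out of the optimisation as C6-O7 at 1.94 Å at the transition state, against C6-O7 at 1.41 Å at the product end of the path. The blind forecast of 1.95 Å for C6-O7 at the transition state came out 0.01 Å too long, which counts as a hit.

The departing bond starts with C9-O7 at 1.39 Å at the reactant end of the path, and the saddle point has C9-O7 at 1.81 Å at the transition state. On this second distance, the forecast of 2.05 Å for C9-O7 came out 0.24 Å too long. The guess that the new bond to C6 would be the shorter of the two partial bonds did not hold.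

How far have the bonds come by then? A word on the measures: the bond orders are of Wiberg's kind, in the IAO basis and the charges are IAO charges, at B3LYP-D3(BJ)/def2-SVP. By these bond orders C6-O7 has covered 44% of the way to its product bond order at the transition state, and C9-O7 has covered 51% of the way to its product bond order. The calculation also finds that the two forming and breaking bonds have made 47% of their change in bond order on average. As to where the saddle point lies along the path, the blind forecast that the transition state would be central holds: the saddle point is central.

What remains is the height of the climb. For the energies, unless something else is named, an energy here is an electronic energy at M06-2X/def2-TZVP on geometries from B3LYP-D3(BJ)/def2-SVP in the gas phase, and a barrier is counted from the minimum at the reactant end of the path. The shift of O7 across the four-atom ring costs a barrier in electronic energy above the minimum at the reactant end of the path at M06-2X/def2-TZVP//B3LYP-D3(BJ)/def2-SVP in the gas phase that comes to 78.1 kcal/mol. The blind forecast of 38.0 kcal/mol for the barrier in electronic energy above the minimum at the reactant end of the path at M06-2X/def2-TZVP//B3LYP-D3(BJ)/def2-SVP in the gas phase came out 40.1 kcal/mol too low.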